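At the reactant end of the path, before any bond has started to change, the sulfide `COC[S:9]C` and the peracid `Fc1cc(F)cc([C:1](=[O:5])[O:8][OH:3])c1` still hold every bond drawn on the left of the reaction `COC[S:9]C.Fc1cc(F)cc([C:1](=[O:5])[O:8][OH:3])c1>>COC[S@:9](C)=[O:3].Fc1cc(F)cc([C:1]([OH:5])=[O:8])c1`. The step drawn here, read from left to right, is an oxidation of a sulfide or thiophene at sulfur by a peracid. The reacting atom of the sulfide is S9. It is divalent and carries two carbon groups: a methyl group and a methoxymethyl group, whose methylene carbon stands between S9 and an ether oxygen. S9 has no bond to any oxygen at this end of the path. In the peracid the reacting atoms form a chain. O5 is double-bonded to C1, C1 is singly bonded to O8, O8 is bonded to O3, and O3 bears H3, the one hydrogen of the molecule that is bonded to oxygen. The remaining substituent on C1 is a benzene ring, and that ring carries two fluorine atoms, both meta to the ring carbon joined to C1.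

Reading the two sides of the reaction against each other gives the changes. S9-O3 forms, and S9 ends in the sulfoxide `COC[S@:9](C)=[O:3]`, drawn with a defined configuration at sulfur and bearing O3, the methyl group and the methoxymethyl group. O3 leaves the peracid altogether: O3-O8 breaks, and O3-H3 breaks. H3 stays with the carboxyl end of the peracid: H3-O5 forms, and the former carbonyl oxygen O5 becomes a hydroxyl oxygen. At the carboxyl carbon, O8-C1 rises to a double bond and C1-O5 drops to a single bond. O8, once a peroxide oxygen, is thus the carbonyl oxygen of the difluorobenzoic acid `O=C(O)c1cc(F)cc(F)c1`. Two bonds form and two break in the same step, and two further bonds change their order. The benzene ring, its two fluorine atoms, the methyl group and the methoxymethyl group stand on none of these lists of changing bonds; they are carried through unchanged from the left side to the right.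

At B3LYP-D3(BJ)/def2-SVP in the gas phase: electronic energies, counted from the complex of the two partners; a bond's progress is the share made of its change in Wiberg bond order between the path's two ends. 14.0 kcal/mol up to the saddle point, -40.2 kcal/mol from end to end of the path. The saddle point has S9-O3 at 2.21 Å (bond order 0.41), H3-O5 at 1.72 Å (bond order 0.12), O3-H3 at 1.00 Å (bond order 0.74) and O3-O8 at 1.79 Å (bond order 0.54). There the four forming and breaking bonds have come 24% of their way on the mean; in its class, 74 steps computed alike, the median is 26% and eight of ten lie between 22% and 32%: this step lies inside that span. These steps split at their median reaction energy, -41.7 kcal/mol: the more downhill half has its saddle points at a median of 24%, the other half at 28%: in this class the bonds have come less far at the saddle points of the more downhill steps; this step is of the less downhill half. Its class beside two others computed alike, in the order of their median reaction energies; each gives that median and the median of how far the bonds have come at the saddle points: this step's own class, 74 steps: -41.7 kcal/mol, 26%; 327 steps of the kind a retro-Diels-Alder loss of dinitrogen from a 3,6-dihydropyridazine to a diene: -31.5 kcal/mol, 39%; 159 steps of the kind a loss of dihydrogen from a five-membered ring (a 1,4-elimination across the ring): +9.0 kcal/mol, 47%. On a next step of this step's class allow for 6 points to either side of the class's median: eight of ten or more of its steps lie within that; less far the more downhill that next step is. The def2-SVP basis is too small for the bonds of oxidised sulfur. With the geometries unchanged, a better level, ωB97M-V/def2-TZVP, gives this step a reaction energy of -51.3 kcal/mol. At ωB97M-V/def2-TZVP the median reaction energy for this step's class would be about -52 kcal/mol in place of -41.7 kcal/mol.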